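What the forecaster had: the drawn step, the bonds that change, the level, the medium and the question asked. What it did not have: any number of the calculation.

The step as drawn: `O=C(C(F)(F)F)/[CH:7]=[CH:9]/[CH:8]=[CH:4]/CCC[CH:6]=[CH2:5]>>O=C(C(F)(F)F)[C@@H:7]1[CH2:5][C@H:6]2CCC[C@@H:4]2[CH:8]=[CH:9]1`. The step drawn here, read from left to right, is an intramolecular Diels-Alder reaction.

Reading the left side by hand: the trifluoroacetyl group sits on C7, and from C7 the chain runs through C9 and C8 to C4, with double bonds at C9-C7 and C4-C8. Three methylene groups link C4 to C6, and C6 carries the terminal double bond C6-C5, with C5 as its methylene end. Two bonds form, C4-C6 and C7-C5. C8-C9 rises to a double bond, while C4-C8, C9-C7 and C6-C5 each drop to a single bond. The product has a five-membered ring fused to a six-membered ring, and the six-membered ring keeps one double bond. The trifluoroacetyl group stays where it was drawn.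

The forecaster reasoned that the trifluoroacetyl group would polarize the chain, but mistook C7 for the most electrophilic end, which in this diene is the far carbon, C4. It expected C5 to be the more nucleophilic end of the alkene. The forecaster concluded that C7-C5 should be the more advanced of the two forming bonds and that C4-C6 should lag. It thought the tether would pull C4 and C6 close and offset part of this gap. The forecaster judged that the difference between the two lengths should stay moderate. The forecaster expected the trifluoroacetyl group to lower the barrier. It assumed the tether would cost something in folding, and it expected the extended reactant to add a conformational cost. The forecaster reasoned that both bonds would still be long and the chain only partly pyramidalized. It concluded that the transition state would be central.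

Now the calculation. Energies are given in electronic energy at PBE0-D3(BJ)/def2-TZVP//B3LYP-D3(BJ)/def2-SVP in the gas phase, unless something else is named, and a barrier is counted from the reactant at its lowest located minimum. The calculation gives a 21.9 kcal/mol barrier in electronic energy above the reactant at its lowest located minimum at PBE0-D3(BJ)/def2-TZVP//B3LYP-D3(BJ)/def2-SVP in the gas phase. The blind forecast of 23.0 kcal/mol for the barrier in electronic energy above the reactant at its lowest located minimum at PBE0-D3(BJ)/def2-TZVP//B3LYP-D3(BJ)/def2-SVP in the gas phase came out 1.1 kcal/mol too high, which counts as a hit. The whole step comes with a reaction energy in electronic energy between the separate, relaxed molecules of the two sides at PBE0-D3(BJ)/def2-TZVP//B3LYP-D3(BJ)/def2-SVP in the gas phase that comes to -30.7 kcal/mol.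

Next, the saddle point itself. It is trans, and the carbonyl group on C7 is s-cis, its oxygen on the same side of its bond to C7 as the double bond C9-C7. The path has a single stage, and the saddle point has a single imaginary frequency of 465i cm-1.

On to the new bonds. The optimised structure has C4-C6 measuring 2.12 Å at the transition state. The forecast of 2.32 Å for C4-C6 came out 0.20 Å too long. The other new bond stands as C7-C5 measuring 2.31 Å. The forecast of 2.18 Å for C7-C5 came out 0.13 Å too short, which counts as a hit. The closed ring shows C4-C6 measuring 1.53 Å at the product end of the path and C7-C5 measuring 1.56 Å.

How far has each bond come? The charges are IAO charges and the bond orders are of Wiberg's kind, in the IAO basis, at B3LYP-D3(BJ)/def2-SVP. The saddle point has C4-C6 with a bond order of 0.42 at the transition state and C7-C5 with a bond order of 0.34. The three drawn double bonds appear as C4-C8 with a bond order of 1.39, C9-C7 with a bond order of 1.39 and C6-C5 with a bond order of 1.48. Between two of them lies C8-C9 with a bond order of 1.46. C4-C6 stands at 42% of its change in bond order, and C7-C5 stands at 35% of its change in bond order. The forecast that C7-C5 would be the more advanced bond does not hold: C4-C6 is ahead. On average the two forming bonds stand at 38% of their change in bond order. The structure has a synchronicity of 0.91 at the transition state. The blind forecast that the transition state would be central does not hold: this is an early transition state.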